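Read as drawn, `C[C:8](=[CH2:3])[CH-:2][N+:1]#[C:7]c1cccc([N+](=O)[O-])c1>>C[C:8]1=[CH:2][N:1]=[C:7](c2cccc([N+](=O)[O-])c2)[CH2:3]1` has a phenyl ring on C7 that carries a nitro group meta to C7, and a methyl group on C8, while C3 is a methylene end with two hydrogens and C2 bears one hydrogen. The step drawn here, read from left to right, is a 1,5-electrocyclisation of a C-vinyl nitrile ylide.

Outside the nitro group, the reactant holds two formal charges on neighbouring atoms: N1 is positive and C2 is negative. N1 is joined to C7 by a triple bond and to C2 by a single bond. C2 is joined to C8 by a single bond, and C8 is joined to C3 by a double bond. The open chain of five atoms reads C3, C8, C2, N1, C7, and its two ends are the atoms that the new bond must join. One bond forms in the step: C7-C3 closes the chain into a five-membered ring. C8-C3 drops to a single bond, and C2-C8 rises to a double bond. C7-N1, a triple bond in the reactant, is a double bond in the product, which bears no formal charges outside the nitro group. C7 now has C3, N1 and the aryl ring as its neighbours, and C3 is a ring methylene between C7 and C8.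

The two barriers told here count from the reactant at its lowest located minimum; in this class one molecule passes through the saddle point; all at B3LYP-D3(BJ)/def2-SVP in the gas phase, the geometries and harmonic frequencies too. At absolute zero the vibrations still hold energy, the zero-point energy; its change up to the saddle point corrects the electronic barrier. In electronic energy the barrier is 11.2 kcal/mol, with zero-point energy 10.8 kcal/mol: this step's correction comes to -0.4 kcal/mol. 73 steps of the class are counted: their median correction is -0.5 kcal/mol, and four of five run from -0.6 kcal/mol to -0.3 kcal/mol; this step's correction lies inside that range. With only the electronic barrier of a further step in hand: take off 0.5 kcal/mol, keep 0.2 kcal/mol as margin; at least four of five counted steps lay inside. Here: 11.2 kcal/mol less 0.5 kcal/mol leaves 10.7 kcal/mol, against 10.8 kcal/mol computed: 0.1 kcal/mol apart, inside the margin.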